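In `F[C:9]([CH:6]=[CH2:4])=[CH2:7].CC(=O)OC[CH:3]=[O:5]>>CC(=O)OC[C@H:3]1[CH2:7][C:9](F)=[CH:6][CH2:4][O:5]1`, a fluorine stands on C9, beside the methylene end C7, and an acetoxymethyl group stands on the aldehyde carbon C3, which carries O5. The other methylene end, C4, is joined to C6. Two bonds form, C7-C3 and C4-O5, and the product holds a six-membered ring of C3, C7, C9, C6, C4 and O5. C3-O5, C7-C9 and C6-C4 drop to single bonds, while C9-C6 rises to a double bond that keeps the fluorine on C9.

The step drawn here, read from left to right, is a hetero-Diels-Alder reaction of a diene with a heterodienophile.

Carbonyl partners should react less readily than alkenes because the carbon-oxygen pi bond is strong and polarised. The forecaster reasoned that fluorine on C9 would feed electron density into the diene and help C7 attack C3. The acetoxymethyl group was expected to make C3 more electrophilic by inductive withdrawal. The forecaster concluded that these aids would leave the poor carbonyl partner still reluctant without a Lewis acid. The forecaster reasoned that sacrificing the strong carbonyl pi bond should make the reaction less exothermic than an all-carbon one, and that the strong new carbon-oxygen sigma bond should offset part of this. The forecaster expected a clearly exothermic result.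

For the numbers that follow, unless the sentence names something else, read every energy as electronic energy at ωB97M-V/def2-TZVP on geometries from B3LYP-D3(BJ)/def2-SVP in the gas phase and every barrier as measured from the separated molecules. The calculation finds a 22.6 kcal/mol barrier at ωB97M-V/def2-TZVP//B3LYP-D3(BJ)/def2-SVP in the gas phase, in electronic energy, above the separated molecules. On the height of the saddle point, the blind forecast of 28.0 kcal/mol for the barrier in electronic energy above the separated molecules at ωB97M-V/def2-TZVP//B3LYP-D3(BJ)/def2-SVP in the gas phase was 5.4 kcal/mol too high.

One step on from the bare electronic energy, the same saddle point carries a 24.6 kcal/mol barrier at ωB97M-V/def2-TZVP//B3LYP-D3(BJ)/def2-SVP in the gas phase, in electronic energy with zero-point energy, above the separated molecules. Next comes a 23.8 kcal/mol barrier at ωB97M-V/def2-TZVP//B3LYP-D3(BJ)/def2-SVP in the gas phase, in enthalpy, above the separated molecules. Passing to free energy yields a 37.2 kcal/mol barrier at ωB97M-V/def2-TZVP//B3LYP-D3(BJ)/def2-SVP in the gas phase, in free energy (harmonic, 1 atm), above the separated molecules. In the treatment of low modes after Grimme, each vibration's entropy lies between that of a harmonic oscillator and that of a free rotor, closer to the rotor the softer the vibration, while zero-point energy and enthalpy stay harmonic. That treatment brings a 38.3 kcal/mol barrier at ωB97M-V/def2-TZVP//B3LYP-D3(BJ)/def2-SVP in the gas phase, in free energy (low modes after Grimme, 1 atm), above the separated molecules. Moving to the other standard state yields a 35.3 kcal/mol barrier at ωB97M-V/def2-TZVP//B3LYP-D3(BJ)/def2-SVP in the gas phase, in free energy (harmonic, 1 M), above the separated molecules and a 36.4 kcal/mol barrier at ωB97M-V/def2-TZVP//B3LYP-D3(BJ)/def2-SVP in the gas phase, in free energy (low modes after Grimme, 1 M), above the separated molecules.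

The count can also start elsewhere. Starting from the complex yields a 24.2 kcal/mol barrier at ωB97M-V/def2-TZVP//B3LYP-D3(BJ)/def2-SVP in the gas phase, in electronic energy, above the complex of the two partners. The same starting point also carries a 28.1 kcal/mol barrier at ωB97M-V/def2-TZVP//B3LYP-D3(BJ)/def2-SVP in the gas phase, in free energy (low modes after Grimme, 1 atm), above the complex of the two partners. Counted from the complex of the two partners the barrier in electronic energy at B3LYP-D3(BJ)/def2-SVP in the gas phase is 2.6 kcal/mol higher than counted from the separated molecules. Keep basis-set superposition in mind: with a double-zeta basis, partners that sit close use each other's basis functions, so the complex and the saddle point both come out a few kcal/mol too low relative to the separated molecules.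

The path ends with a reaction energy of -25.1 kcal/mol at ωB97M-V/def2-TZVP//B3LYP-D3(BJ)/def2-SVP in the gas phase, in electronic energy, between the minima at the two ends of the path. The geometry method returns a reaction energy of -24.1 kcal/mol at B3LYP-D3(BJ)/def2-SVP in the gas phase, in electronic energy, between the minima at the two ends of the path. The step has a reaction energy of -27.7 kcal/mol at ωB97M-V/def2-TZVP//B3LYP-D3(BJ)/def2-SVP in the gas phase, in electronic energy, between the separate, relaxed molecules of the two sides. The blind forecast of -20.0 kcal/mol for the reaction energy in electronic energy between the separate, relaxed molecules of the two sides at ωB97M-V/def2-TZVP//B3LYP-D3(BJ)/def2-SVP in the gas phase was 7.7 kcal/mol too high.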